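`O=C1C=C(Br)C(=O)[CH:6]=[CH:2]1.C[C:4](=[O:10])[O:9][OH:5]>>O=C1C=C(Br)C(=O)[C@@H:6]2[C@H:2]1[O:5]2.C[C:4]([OH:10])=[O:9]`

`O=C1C=C(Br)C(=O)[CH:6]=[CH:2]1.FC(F)(F)[C:4](=[O:10])[O:9][OH:5]>>O=C1C=C(Br)C(=O)[C@@H:6]2[C@H:2]1[O:5]2.FC(F)(F)[C:4]([OH:10])=[O:9]`

Each of the two reactions drawn here, read from left to right, is an epoxidation of an alkene by a peracid (the Prilezhaev reaction).

The single change sits on the peracid: the methyl member carries a methyl group on C4, and the trifluoromethyl member carries a trifluoromethyl group on that same carbon. The rest of the two drawings is alike. The alkene partner in both is bromobenzoquinone, a six-membered ring with two ketone carbonyls and one bromine. Its ring has two carbon-carbon double bonds: one carries the bromine, and the other, C2-C6, has a hydrogen on each carbon and is the one that reacts. In the peracid, C4 is a carbonyl carbon, double-bonded to O10 and single-bonded to O9; O9 is joined to O5, and O5 carries H5.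

In both reactions, C2-O5 and C6-O5 form and O5-O9 breaks, which puts O5 on the alkene as an epoxide oxygen. C2-C6 drops to a single bond. O5-H5 breaks and H5-O10 forms. C4-O10 drops to a single bond, and O9-C4 rises to a double bond. C4 keeps all three of its neighbours, so the varied group sits on an atom that gains and loses no neighbour, next to O9 and O10, which do.

The products are the same epoxide in both, with the bromine-bearing double bond and both carbonyls still in the ring, and a carboxylic acid: acetic acid from the methyl member, trifluoroacetic acid from the trifluoromethyl member.

The kind of energy and the level stay the same throughout: electronic energy, at B3LYP-D3(BJ)/def2-SVP; each structure is the one optimised in the gas phase, with the solvent model added by a single-point calculation; which barrier is the lower is said only for gaps over 1.0 kcal/mol; the zero of both barriers is the separated molecules.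

The barriers in the gas phase are 17.8 kcal/mol for the methyl member and 15.3 kcal/mol for the trifluoromethyl member: the trifluoromethyl member has the lower barrier, by 2.5 kcal/mol.

In a conductor-like polarizable continuum model of toluene the barrier is 17.8 kcal/mol for the methyl member and 15.0 kcal/mol for the trifluoromethyl member; between the two lies a gap of 2.8 kcal/mol, the trifluoromethyl member being the lower.

With the change of medium the methyl member's barrier moves by 0.0 kcal/mol and the trifluoromethyl member's by -0.3 kcal/mol; the gap, the trifluoromethyl member's barrier less the methyl member's, goes from -2.5 kcal/mol to -2.8 kcal/mol: a move of 0.3 kcal/mol.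

Across 549 counted pairs of 402 reactions in this class, a barrier's move has a median size of 0.8 kcal/mol, a gap's move one of 0.3 kcal/mol, and eight of ten gaps move by no more than 0.7 kcal/mol; where the gap is called in the gas phase, in 388 pairs, the order holds in the conductor-like model of toluene in 357, turns in none and is too close to call in 31; the count takes in this pair too.

When a further pair of the class is taken up, the gap in the gas phase stands for the gap in the conductor-like model of toluene, give or take 0.7 kcal/mol in eight cases of ten; a barrier by itself moves by 0.8 kcal/mol in the median, at least twice as far as a gap (0.3 kcal/mol); these numbers are on the change of medium alone, not on how true the continuum model is.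

Here the gap moves by 0.3 kcal/mol, which is within the allowance of 0.7 kcal/mol; the trifluoromethyl member has the lower barrier in the gas phase and in the conductor-like model of toluene alike: the order holds.

How often such an estimate holds was counted on some computed cases of the class; for further cases it may hold less often.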